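Look at what sits around the reacting atoms in `C[N+:7](C)([O-:4])[CH2:9][C:1]#[C:3]C1CC1>>C[N:7](C)[O:4][C:3](C1CC1)=[C:1]=[CH2:9]`. N7 carries two methyl groups and the oxide oxygen O4, with a formal positive charge on N7 and a formal negative charge on O4, and its fourth bond runs to the methylene carbon C9. C9 is joined to C1, C1 is tied by a triple bond to C3, and C3 bears a cyclopropyl group. The step drawn here, read from left to right, is a [2,3] shift of propargylamine N-oxides to O-allenyl hydroxylamines. Which bonds change between these labelled atoms? C3-O4 forms, which puts the oxide oxygen on the alkyne carbon that bears the cyclopropyl group. C9-N7 breaks, and C9 parts from nitrogen. What of the carbon chain between them? C1-C9 rises to a double bond, and C3-C1, drawn triple in the reactant, is drawn double in the product. What is new in the product, then? O4 links N7 to C3, C1 is the central carbon of an allene with C9 as its terminal methylene, and both formal charges are gone. Geometries from B3LYP-D3(BJ)/def2-SVP; on them electronic energies in the gas phase, barriers from the reactant at its lowest located minimum. The barrier of this step: 27.3 kcal/mol at M06-2X/def2-TZVP; 24.4 kcal/mol at ωB97M-V/def2-TZVP; the move, -2.9 kcal/mol. In its class the 36 steps computed alike have a median move of -2.0 kcal/mol; between -2.7 kcal/mol and -1.0 kcal/mol fall eight of ten moves: this step lies under the lower end of that span. The ωB97M-V/def2-TZVP barrier of a next step computed alike is estimated from its M06-2X/def2-TZVP barrier by adding the class's median, and 1.0 kcal/mol is the allowance: the sum lay that near in eight of ten or more of the steps counted. The bare distance between this step's two barriers is 2.9 kcal/mol; the sum with the median is 25.3 kcal/mol, 0.9 kcal/mol the distance left: within the allowance; that allowance is the span's longer side from the median: a step can lie beyond the end nearer the median and within the allowance. None of the 36 steps counted is this step.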